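The question: where on its path does the step `CO[C@H:6]1[C:1](=O)[CH:2]=[C:5]1[Si](C)(C)C>>CO/[CH:6]=[C:5](/[Si](C)(C)C)[CH:2]=[C:1]=O` reach its transition state, and how high is its barrier?

The answer starts from the groups as drawn. The reactant is built on a four-membered ring. C1 is the ketone carbon, and next to it stand C2, which bears one hydrogen, and C6, which bears one hydrogen and the methoxy group. C5 lies between C2 and C6 and carries the trimethylsilyl group. C2 and C5 share the double bond of the ring. Read from left to right, the drawing leaves every group on its atom: the methoxy group stays on C6, the trimethylsilyl group on C5 and the oxygen on C1.

What differs is the bonding among the four ring atoms. C1-C6 breaks. No bond forms between atoms that were apart, so the ring is gone on the right. C1-C2 rises to a double bond, and C1 then has a double bond to C2 and another to its oxygen. C5-C6 rises to a double bond, and C2-C5 drops to a single bond.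

The step drawn here, read from left to right, is an electrocyclic ring opening of a cyclobutenone to a vinylketene.

The forecaster reasoned that the methoxy group on C6 would donate into the system that develops as the bond breaks. The forecaster expected the carbonyl at C1 to help as well, with the electrons of the breaking bond flowing toward it to build the ketene. With that help the opening should need a barrier below what a ring without the methoxy group would need. The forecaster argued that the gain of conjugation should make the step strongly exothermic, so the transition state should be early. The forecaster assumed a single bond event, so the path should run in one stage through its one transition state.

The thing to follow in the molecule is the breaking bond. What follows is electronic energy at B3LYP-D3(BJ)/def2-SVP in the gas phase wherever nothing else is named, with each barrier counted from the minimum at the reactant end of the path. By bond order is meant the Wiberg bond order in the IAO basis, by charge the IAO charge.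

How long is C1-C6 as the ring comes apart, and how much of its bond order remains? 49% into the stretch of the path in which the bonds change, the electronic energy at B3LYP-D3(BJ)/def2-SVP in the gas phase stands at 33.7 kcal/mol above the minimum at the reactant end of the path; C1-C6 is 2.07 Å long (bond order 0.47).

Where does the transition state lie? The transition state lies at 55% of the stretch of the path in which the bonds change. The blind forecast that the transition state would be early does not hold: judged by how far the bond changes have come, the transition state is central.

How high does the path go at that saddle point? The calculation finds a 34.2 kcal/mol barrier in electronic energy above the minimum at the reactant end of the path at B3LYP-D3(BJ)/def2-SVP in the gas phase. Beside it stands a 37.1 kcal/mol barrier in electronic energy above the minimum at the reactant end of the path at ωB97M-V/def2-TZVP//B3LYP-D3(BJ)/def2-SVP in the gas phase. On the height, the blind forecast of 27.0 kcal/mol for the barrier in electronic energy above the minimum at the reactant end of the path at B3LYP-D3(BJ)/def2-SVP in the gas phase was 7.2 kcal/mol too low.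

The next matter is how the bond changes are spread along the path. On that course, the blind forecast that the path would run in one stage holds: along the path the bonds change in one stage.

Beyond the saddle point the bond to look at is once again C1-C6. 95% into the stretch of the path in which the bonds change, the electronic energy at B3LYP-D3(BJ)/def2-SVP in the gas phase stands at 22.1 kcal/mol above the minimum at the reactant end of the path; C1-C6 is 2.45 Å long (bond order 0.11).

At 95% of that stretch the path is not yet at its end: the energy there lies 32.9 kcal/mol above the minimum at the product end of the path. The step comes out with a reaction energy in electronic energy between the minima at the two ends of the path at B3LYP-D3(BJ)/def2-SVP in the gas phase that comes to -10.8 kcal/mol.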